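How high is the barrier of the step `ClC(=C\c1ccccc1)/[CH:7]=[CH:4]\[CH:8]=[CH:2]/[CH3:1]>>Cl/C(=C\c1ccccc1)[CH2:7]/[CH:4]=[CH:8]\[CH:2]=[CH2:1]`, how long are the two bonds to H1 at its transition state, and where on the path does that transition state lie?

The forecaster could see the structures and the bonds that change, and it could see no number of the calculation. The step drawn here, read from left to right, is a [1,5]-sigmatropic hydrogen shift.

The structures show a chain of five carbons, running C1, C2, C8, C4, C7. C1 is a methyl carbon that carries H1. C2 and C8 are joined by a double bond, and so are C4 and C7. C7 also bears the carbon with the chlorine, and that carbon is double-bonded to the carbon with the phenyl ring. In the drawn step the H1-C1 bond breaks and the H1-C7 bond forms. C1-C2 rises to a double bond, as does C8-C4, while C2-C8 and C4-C7 each drop to a single bond. C1 thus ends as a methylene end and C7 as a saturated carbon.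

The forecaster reasoned that the chain of the reactant was conjugated from the diene through the chlorine-bearing alkene to the phenyl ring. It reasoned that a saturated C7 would cut this chain into two parts. The forecaster thought that the lost link should make the step uphill, and that turning an internal alkene into a terminal one should add to this. The forecaster argued that this uphill balance would add to the intrinsic barrier of the shift, and that delocalization over the extended system would offset only part of it. The forecaster judged the barrier from these terms. The forecaster pictured a transition state with both partial bonds to H1 stretched. The forecaster reasoned that an uphill step would shift the geometry a little toward the product. It expected H1-C1 to be somewhat longer than H1-C7. It concluded that the transition state would be central.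

Now to the energies. What follows is electronic energy at ωB97M-V/def2-TZVP on geometries from B3LYP-D3(BJ)/def2-SVP in the gas phase wherever nothing else is named, with each barrier counted from the minimum at the reactant end of the path. For the overall step, the calculation arrives at a reaction energy in electronic energy between the minima at the two ends of the path at ωB97M-V/def2-TZVP//B3LYP-D3(BJ)/def2-SVP in the gas phase that comes to 2.2 kcal/mol. For the climb to the saddle point, the computed profile shows a barrier in electronic energy above the minimum at the reactant end of the path at ωB97M-V/def2-TZVP//B3LYP-D3(BJ)/def2-SVP in the gas phase that comes to 38.2 kcal/mol. The blind forecast of 38.0 kcal/mol for the barrier in electronic energy above the minimum at the reactant end of the path at ωB97M-V/def2-TZVP//B3LYP-D3(BJ)/def2-SVP in the gas phase was 0.2 kcal/mol too low, which counts as a hit.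

The optimised saddle point has a single imaginary frequency of 1585i cm-1. Of the stretching of the two forming and breaking bonds in the imaginary mode, H1-C7 makes up 51%. The path runs in one stage.

On the side of the bond that breaks, the reactant has an H1-C1 distance of 1.10 Å at the reactant end of the path. The saddle point has an H1-C1 distance of 1.43 Å at the transition state. The forecast of 1.46 Å for H1-C1 was 0.03 Å too long, which counts as a hit.

Turning to the bond that forms, the path ends with an H1-C7 distance of 1.10 Å at the product end of the path. The saddle point shows an H1-C7 distance of 1.45 Å at the transition state. The forecast of 1.40 Å for H1-C7 was 0.05 Å too short, which counts as a hit.

The electronic picture of the saddle point comes next. By bond order is meant the Wiberg bond order in the IAO basis, by charge the IAO charge, at B3LYP-D3(BJ)/def2-SVP. The migrating atom carries H1 with a charge of 0.14 e at the reactant end of the path and H1 with a charge of 0.14 e at the transition state. The departing carbon has C1 with a charge of -0.39 e at the reactant end of the path and C1 with a charge of -0.34 e at the transition state. The receiving carbon has C7 with a charge of -0.15 e at the reactant end of the path and C7 with a charge of -0.21 e at the transition state.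

The two bonds to the migrating atom show an H1-C1 bond order of 0.46 and an H1-C7 bond order of 0.44. Along the carbon chain one finds a C1-C2 bond order of 1.42 and a C8-C4 bond order of 1.52. Beside them stand a C2-C8 bond order of 1.40 and a C4-C7 bond order of 1.29.

How far has the hydrogen transfer come? H1-C1 stands at 52% of its change in bond order, and H1-C7 stands at 47% of its change in bond order. The two forming and breaking bonds have made 50% of their change in bond order on average, with a synchronicity of 0.96 at the transition state. Along the path H1-C1 and H1-C7 change together. The blind forecast that the transition state would be central holds: the transition state is central.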